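On the left of `C[CH:9]=[CH2:1].NC(=O)C[CH:2]=O>>C[CH:9]([C:2](=O)CC(N)=O)[CH3:1]`, C9 carries a methyl group and one hydrogen, its double-bond partner C1 is a bare methylene end, and C2 is an aldehyde carbon bearing H2, with a methylene group next door that leads on to a primary amide. In this step, as in every member of its class, a carbon-carbon bond forms, a carbon-hydrogen bond forms, a carbon-hydrogen bond breaks and a carbon-carbon double bond becomes a single bond; the members are steps that start from two molecules, all from a public data set and recomputed here. Membership goes by the changing bonds and by which of them share an atom, not by what else the molecules bear; the largest member has 10 non-hydrogen atoms. The alkene is propene, with its double bond between C9 and C1. The second molecule carries two carbonyl groups, aldehyde and amide, with one methylene between them, so the amide carbonyl carbon stands one atom away from C2. In this step C2-H2 breaks and C1-H2 forms, so the aldehyde hydrogen H2 ends on the end carbon of the alkene. C9-C2 forms and joins the aldehyde carbon to the alkene carbon that holds the methyl group, and C9-C1 drops to a single bond. At the saddle point, C1, C9, C2 and H2 make up a ring of four atoms. The product is a ketone: C2 now bears C9 where it bore H2, C9 is a methine bearing two methyl groups, and one of those methyl groups is C1 with the former H2 on it. Barriers from the separated molecules, in electronic energy, in the gas phase, on geometries optimised at B3LYP-D3(BJ)/def2-SVP. 51.7 kcal/mol at B3LYP/def2-SVP, 45.2 kcal/mol at B3LYP-D3(BJ)/def2-SVP: this step's barrier moves by -6.5 kcal/mol between the two. Among the 86 steps of its class computed alike the median move is -5.7 kcal/mol; between -7.4 kcal/mol and -4.2 kcal/mol lie eight of ten: this step lies inside that span. What carries over to a next step computed alike is the barrier at B3LYP/def2-SVP plus the class's median, with an allowance of 1.7 kcal/mol, as an estimate of the barrier at B3LYP-D3(BJ)/def2-SVP: eight of ten or more of the counted steps lay inside. If nothing is added, this step's barrier at B3LYP/def2-SVP is 6.5 kcal/mol off the one at B3LYP-D3(BJ)/def2-SVP; with the median added the sum reads 46.0 kcal/mol and misses by 0.8 kcal/mol: within the allowance. This step is itself among the 86 steps counted.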